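Let us start at the board with what is drawn: `C/[CH:4]=[CH:8]/[CH:3]=[CH2:6].C/[N:5]=[CH:7]/c1ccncc1>>C[C@H:4]1[CH:8]=[CH:3][CH2:6][N:5](C)[C@@H:7]1c1ccncc1`. The diene `[CH2:6]=[CH:3]/[CH:8]=[CH:4]/C` carries a methyl group on C4, and its other end, C6, is a bare methylene. The imine `C/[N:5]=[CH:7]/c1ccncc1` carries a methyl group on N5 and the 4-pyridyl ring on C7. In the second member we swap that ring for a cyclopropyl group, giving the imine `C/N=C/C1CC1`, and we touch nothing else.

Now we mark what has to happen. Two bonds form, C4-C7 and C6-N5, and a ring closes. C7-N5 drops to a single bond, as do C4-C8 and C3-C6, while C8-C3 rises to a double bond. The group we varied therefore stands directly on an atom that gains a new bond, and that atom is also part of the imine.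

What might such a change do to the barrier? The forecaster reasoned that the pyridine ring would pull electron density out of the imine and make C7 more electrophilic. It expected the ring to spread the partial charge developing at C7. The forecaster judged the cyclopropyl group a mild donor that would give C7 little help. The forecaster expected the 4-pyridyl member to have the lower barrier and guessed a size for the gap.

Energies are given in electronic energy at ωB97M-V/def2-TZVP//B3LYP-D3(BJ)/def2-SVP in the gas phase and a barrier is counted from the separated molecules, unless something else is named. On the direction of the effect, the blind forecast that the 4-pyridyl member would have the lower barrier holds: the barrier in electronic energy above the separated molecules at ωB97M-V/def2-TZVP//B3LYP-D3(BJ)/def2-SVP in the gas phase for the cyclopropyl member, 25.2 kcal/mol, is higher than that for the 4-pyridyl member, 23.2 kcal/mol. As for the size of the gap, the blind forecast of 4.0 kcal/mol for the gap by which the 4-pyridyl member would lie below the other, both barriers taken in electronic energy above the separated molecules at ωB97M-V/def2-TZVP//B3LYP-D3(BJ)/def2-SVP in the gas phase, came out 2.0 kcal/mol too large, which counts as a hit. In the calculation, the barrier in electronic energy above the separated molecules at ωB97M-V/def2-TZVP//B3LYP-D3(BJ)/def2-SVP in the gas phase of the 4-pyridyl member lies 2.0 kcal/mol below that of the cyclopropyl member.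

We turn to the two transition states, and the bond orders are of Wiberg's kind, in the IAO basis and the charges are IAO charges, at B3LYP-D3(BJ)/def2-SVP. The varied group sits on C7. Our next question is therefore the bond that C7 is making. C4-C7 at the transition state of the cyclopropyl member, 2.34 Å, is shorter than that bond at the transition state of the 4-pyridyl member, 2.70 Å. Then we look across the ring to the other new bond, at the nitrogen. C6-N5 at the transition state of the 4-pyridyl member, 1.84 Å, is shorter than that bond at the transition state of the cyclopropyl member, 1.94 Å. Within the 4-pyridyl member we can also set its two forming bonds against each other: at the transition state of the 4-pyridyl member, C4-C7 is less advanced than C6-N5. Where does each saddle point sit along its path? Here the transition state of the 4-pyridyl member is early, and the transition state of the cyclopropyl member is central.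

Let us write the charges under the atoms of the imine. On the carbon, the charge on C7 at the transition state of the cyclopropyl member, -0.01 e, is more positive than that at the transition state of the 4-pyridyl member, -0.04 e. On the nitrogen, the charge on N5 at the transition state of the cyclopropyl member, -0.24 e, is more negative than that at the transition state of the 4-pyridyl member, -0.18 e. Over on the diene, the two members are about the same in the charge on C4 and the charge on C6, all at the transition state.

What about the end of the step? There the reaction energy in electronic energy between the separate, relaxed molecules of the two sides at ωB97M-V/def2-TZVP//B3LYP-D3(BJ)/def2-SVP in the gas phase for the cyclopropyl member, -30.7 kcal/mol, and that for the 4-pyridyl member, -31.6 kcal/mol, are about the same. Beside the barriers we began with stands one further comparison, in which the barrier in electronic energy above the separated molecules at B3LYP-D3(BJ)/def2-SVP in the gas phase for the 4-pyridyl member, 15.3 kcal/mol, is lower than that for the cyclopropyl member, 19.7 kcal/mol.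

Does the C6-N5 distance at the transition state go along with the barrier in this pair?

In this pair the lower barrier in electronic energy above the separated molecules at ωB97M-V/def2-TZVP//B3LYP-D3(BJ)/def2-SVP in the gas phase goes with the shorter C6-N5 distance at the transition state.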